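Which bonds have to be made and broken in `N#C[C:7]1=[N:9][C:3](=O)[NH:1]C1>>N#C[C:7]1([N:9]=[C:3]=O)C[NH:1]1`, and what do the reacting atoms bear on each side of the arrow?

In this step a carbon-nitrogen bond forms, a carbon-nitrogen bond breaks, a carbon-nitrogen single bond becomes a double bond and a carbon-nitrogen double bond becomes a single bond; the steps of its class, steps that start from one molecule, taken from a public data set and computed anew, all share this pattern of bonds between the same elements. The class takes in which changing bonds share an atom and leaves out all else in a structure; in size the members go up to 10 non-hydrogen atoms.

The new bond N1-C7 has to be made, and N1-C3 has to be broken. The reactant is a five-membered ring of C7, N9, C3, N1 and one methylene carbon, and that methylene carbon links N1 to C7. C7 carries the cyano group outside the ring and is double-bonded to N9. C3 lies between N9 and N1 and carries a carbonyl oxygen. N1 bears one hydrogen, and N9 bears nothing beyond its two ring neighbours. In the same step, C7-N9 drops to a single bond and C3-N9 rises to a double bond. At the saddle point the reacting atoms N1, C3, N9 and C7 form a ring of four atoms. The product is an aziridine, whose new three-membered ring consists of C7, N1 and the methylene carbon. C7 now bears the cyano group and N9 as its two substituents outside that ring. N9 and C3 belong to an open isocyanate group, in which C3 is double-bonded to both N9 and its oxygen.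

In this class one molecule passes through the saddle point; its barriers here are measured from the minimum at the reactant end of the path, at B3LYP-D3(BJ)/def2-SVP, gas phase, on that level's own geometries and harmonic frequencies. Vibrations keep half a quantum each even at absolute zero: the zero-point energy; its change on the way to the saddle point goes into the barrier. With zero-point energy the barrier of this step reads 69.4 kcal/mol, in electronic energy 71.9 kcal/mol: they differ by the correction, -2.5 kcal/mol. Counted over 99 of the class's steps, the correction has a median of -1.6 kcal/mol; the middle four fifths reach from -2.5 kcal/mol to -0.8 kcal/mol; the step told here lies at the lower end of that range. To estimate a further step of this class, take 1.6 kcal/mol off its electronic barrier and expect to be within 0.9 kcal/mol, as for at least four in five counted steps. Here: 70.3 kcal/mol with the median correction, 69.4 kcal/mol by the calculation: 0.9 kcal/mol apart, inside the margin.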